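What sits at the reacting atoms in `COC(=O)c1ccc([C@H:1]2[CH:8]=[CH:3][CH2:7][C:6](=O)[O:4]2)cc1>>COC(=O)c1ccc(/[CH:1]=[CH:8]/[CH:3]=[CH2:7])cc1.O=[C:6]=[O:4]`? C1 bears one hydrogen and a benzene ring, and that benzene ring carries a methyl ester group para to C1. C1 is also the stereocentre of the drawn reactant. C8 and C3 bear one hydrogen each and share the double bond of the ring. C7 is a methylene carbon between C3 and C6. C6 is the carbonyl carbon, with its exocyclic oxygen, and O4 joins C6 to C1.

The step drawn here, read from left to right, is a retro-hetero-Diels-Alder loss of carbon dioxide from a 3,6-dihydro-2-pyranone to a diene.

How is the reactant built? The atoms C1, C8, C3, C7, C6 and O4 make one six-membered ring, a cyclic ester with a single carbon-carbon double bond. The benzene ring and its methyl ester group hold none of the bonds that change.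

Which bonds break? C7-C6 breaks, and C1-O4 breaks. These two bonds flank O4-C6 on either side, so this part of the ring, with the exocyclic oxygen on C6, leaves as one molecule.

Which bonds change their order? C7-C3 rises to a double bond. C8-C1 rises to a double bond. C3-C8 drops to a single bond. O4-C6 rises to a double bond. No bond forms between atoms that are unbonded in the reactant.

What is new in the products? The six-membered ring is gone, and an open diene stands in its place, with the benzene ring on C1 and a methylene end at C7. The benzene ring and C3 are drawn trans across C8-C1, and C1 is no longer a stereocentre. C6 now bears two doubly bonded oxygens, O4 and the former carbonyl oxygen, as carbon dioxide.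

In this class one molecule passes through the saddle point; level, geometries and harmonic frequencies: B3LYP-D3(BJ)/def2-SVP; an ideal gas, 298.15 K, 1 atm; barriers count from the reactant at its lowest located minimum. From electronic to Gibbs free energy a barrier adds three changes: zero-point energy, thermal enthalpy, and entropy times minus the temperature. 31.4 kcal/mol in electronic energy, 29.6 kcal/mol in free energy: a correction of -1.8 kcal/mol. In the 491 reactions counted for this class the median correction is -2.2 kcal/mol, four in five from -2.9 kcal/mol to -1.4 kcal/mol; here it lies inside that range. A margin of 0.8 kcal/mol around the electronic barrier less 2.2 kcal/mol took in at least four in five of these reactions: keep it for a further reaction. Here: 31.4 kcal/mol less 2.2 kcal/mol leaves 29.2 kcal/mol, against 29.6 kcal/mol computed: 0.4 kcal/mol apart, inside the margin. With the geometries unchanged, a better level, ωB97M-V/def2-TZVP, gives this step an electronic barrier of 38.7 kcal/mol.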